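`N#Cc1ccc(-c2ccc(-[c:2]3[n:3][s:5][c:1](=O)[o:4]3)o2)cc1`

Take two bonds, C2-O4 and S5-C1, and ask of each: is it made or broken in `N#Cc1ccc(-c2ccc(-[c:2]3[n:3][s:5][c:1](=O)[o:4]3)o2)cc1>>N#Cc1ccc(-c2ccc([C:2]#[N+:3][S-:5])o2)cc1.O=[C:1]=[O:4]`? The step drawn here, read from left to right, is a loss of carbon dioxide from a 1,3,4-oxathiazol-2-one to a nitrile sulfide. You find both on the left and neither on the right, so two bonds break. And what is new on the product side? No drawn bond joins two atoms that were apart on the left; C2-N3 and C1-O4 join the same partners on both sides, and they change how they are drawn.

What is the reactant? It is a five-membered heterocycle with a furan ring and, beyond that, a benzene ring on its one side. Go round the heterocycle from C2: C2 is joined to N3, N3 to S5, S5 to C1, C1 to O4, and O4 back to C2. C1 is a carbonyl carbon, with a further oxygen outside the ring. C2 carries the furan ring through a furan carbon next to the furan oxygen. The other carbon next to that oxygen bears the benzene ring, and a cyano group stands para on the benzene ring.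

What stands on the right? There are two molecules. One is carbon dioxide, `O=[C:1]=[O:4]`, in which C1-O4 is a double bond. The other is the nitrile sulfide `N#Cc1ccc(-c2ccc([C:2]#[N+:3][S-:5])o2)cc1`, in which C2-N3 is a triple bond. N3 has a formal positive charge, and S5, a terminal atom bonded to N3 alone, has a formal negative charge. Neither N3 nor S5 carries a substituent.

The comparison is of electronic energies in the gas phase; a reaction energy is the difference between the separate, relaxed molecules of the two sides; only the level of the energy changes: the geometries are those of B3LYP-D3(BJ)/def2-SVP. The reaction energy of this step is 17.5 kcal/mol at M06-2X/def2-TZVP, 22.3 kcal/mol at ωB97M-V/def2-TZVP, a shift of +4.8 kcal/mol. Among the 261 steps counted for this class, the shift has a median of +4.7 kcal/mol, eight of ten from +4.4 kcal/mol to +5.0 kcal/mol; among those counted, this step lies inside that span. As to a further step of the class, add 4.7 kcal/mol to its reaction energy at M06-2X/def2-TZVP to estimate the one at ωB97M-V/def2-TZVP, allowing 0.3 kcal/mol, that span's farthest reach from its median; what the margin covers is the shift's spread among the counted steps, not the error of either level. On this step: 17.5 kcal/mol plus 4.7 kcal/mol gives 22.2 kcal/mol; the calculation at ωB97M-V/def2-TZVP has 22.3 kcal/mol, a gap of 0.1 kcal/mol, inside the margin.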